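The forecaster thought first of the four-membered lactone ring and of how it could fall apart. We write the step on the board: `CC[C@:7]1(c2ccco2)[CH2:5][C:8](=O)[O:1]1>>CC[C:7](c1ccco1)=[O:1].O=[C:8]=[CH2:5]`. As drawn, from left to right, this step is a [2+2] cycloreversion of a beta-lactone to a ketene and a carbonyl compound.

Let us read the drawing slowly. The ring holds C7, C5, C8 and O1. C7 carries an ethyl group and a furan ring beside its two ring bonds. C5 is a methylene between C7 and C8. C8 is the carbonyl carbon of the lactone, and it is bonded to O1. Going across the arrow, C5-C7 breaks and O1-C8 breaks. C7-O1 rises to a double bond, the carbonyl of the ketone, and C5-C8 rises to a double bond, the carbon-carbon one of the ketene.

What should somebody say who has only these structures? The forecaster reasoned that a fully synchronous passage was formally forbidden and that one bond should run ahead of the other. The forecaster argued that the substituents should decide which bond leads. Stretching C5-C7 would place positive or radical character on C7, where the oxygen lone pair and the furan ring could spread it. The forecaster judged that C8 should be ready to start building the ketene unit. C5-C7 was therefore expected to go first and to be much the longer of the two bonds at the saddle point. O1-C8 was expected to stretch only modestly, with the oxygen still holding on to the carbonyl carbon.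

Then comes the height of the climb. The forecaster reasoned that the small ring would help. It thought that the furyl group would lower the cost of the leading cleavage. It reasoned that the ketene would be a costly fragment to make, and it thought that the ring would have to twist to let the orbitals align. The forecaster concluded that the transition state should be central, with one bond largely broken, the other only beginning and the carbonyl at C7 still forming.

Now we turn to the calculation, and we fix the convention for its energies: barriers are counted from the reactant at its lowest located minimum; unless something else is named they are given in electronic energy, in the gas phase, at ωB97M-V/def2-TZVP//B3LYP-D3(BJ)/def2-SVP.

How much does the medium move the climb? Going from the gas phase to the SMD (solvation model based on density) continuum model of acetonitrile at B3LYP-D3(BJ)/def2-SVP, in electronic energy, moves the barrier, counted from the reactant at its lowest located minimum, by 0.1 kcal/mol, which counts as about the same. Alongside that, going from the gas phase to the SMD (solvation model based on density) continuum model of toluene at B3LYP-D3(BJ)/def2-SVP, in electronic energy, moves the barrier, counted from the reactant at its lowest located minimum, by 0.4 kcal/mol, which counts as about the same.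

Now the height itself. On the geometries optimised at B3LYP-D3(BJ)/def2-SVP, the saddle point's and those of the minima on both sides, the barrier in electronic energy above the reactant at its lowest located minimum in the gas phase comes to 44.5 kcal/mol at B3LYP-D3(BJ)/def2-SVP, 44.8 kcal/mol at B3LYP/6-31G(d), 51.6 kcal/mol at M06-2X/6-311+G(d,p), 51.0 kcal/mol at M06-2X/def2-TZVP and 53.0 kcal/mol at ωB97M-V/def2-TZVP. The blind forecast of 55.0 kcal/mol for the barrier in electronic energy above the reactant at its lowest located minimum at ωB97M-V/def2-TZVP//B3LYP-D3(BJ)/def2-SVP in the gas phase came out 2.0 kcal/mol too high, which counts as a hit.

The energy of the whole step belongs on the board as well, and here the calculation has a reaction energy of 26.4 kcal/mol in electronic energy between the separate, relaxed molecules of the two sides at ωB97M-V/def2-TZVP//B3LYP-D3(BJ)/def2-SVP in the gas phase.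

We go on to the geometry, one ring bond at a time, and we start with the bond between the methylene and C7. The path opens with a C5-C7 distance of 1.55 Å at the reactant end of the path, and next comes a C5-C7 distance of 2.43 Å at the transition state. The forecast of 2.25 Å for C5-C7 came out 0.18 Å too short.

We turn to the carbon-oxygen bond of the ring. Here we write down an O1-C8 distance of 1.37 Å at the reactant end of the path and, next to it, an O1-C8 distance of 1.55 Å at the transition state. On this bond, the forecast of 1.80 Å for O1-C8 came out 0.25 Å too long.

We follow the course of the step from end to end, and the path has a single stage. To ask how far each bond has come we need one more convention: by bond order is meant the Wiberg bond order in the IAO basis, by charge the IAO charge, at B3LYP-D3(BJ)/def2-SVP.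

For the two ring bonds that break, we write up C5-C7 with a bond order of 0.29 at the transition state and O1-C8 with a bond order of 0.68. For the two bonds that become double, the board carries C5-C8 with a bond order of 1.34 and C7-O1 with a bond order of 1.19.

Next we put the two ring bonds on a common scale: C5-C7 stands at 70% of its change in bond order, and O1-C8 stands at 35% of its change in bond order. At the transition state, C5-C7 is further along than O1-C8. The two breaking bonds have made 53% of their change in bond order on average at the transition state, with a synchronicity of 0.67 at the transition state. The blind forecast that the transition state would be central holds: this is a central transition state.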